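`COc1ccc([N:9]=[N+:5]=[N-:1])cc1.C[C:6]1=[CH:7]C1`

Notes to self on the azide plus cyclopropene step. The ring in which the bonds change holds five atoms at the saddle point: N9, N5, N1, C6 and C7. The three nitrogens come from the azide group of `COc1ccc([N:9]=[N+:5]=[N-:1])cc1`, where N9 carries the methoxyphenyl ring, N5 is the middle atom with the formal positive charge and N1 is the terminal atom with the formal negative charge. C6 and C7 are the two doubly bonded carbons of `C[C:6]1=[CH:7]C1`; C6 bears the methyl group and C7 bears a hydrogen. With labels the whole step is `COc1ccc([N:9]=[N+:5]=[N-:1])cc1.C[C:6]1=[CH:7]C1>>COc1ccc([N:9]2[N:5]=[N:1][C@:6]3(C)C[C@H:7]23)cc1`.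

Reading the drawn structures: N9-C7 forms and N1-C6 forms. C7-C6 drops to a single bond, and so does N9-N5. The three-membered carbon ring stays in place, so the product `COc1ccc([N:9]2[N:5]=[N:1][C@:6]3(C)C[C@H:7]23)cc1` is bicyclic, with the methyl group on the carbon joined to N1.

The saddle point and the minima on both sides were optimised at B3LYP-D3(BJ)/def2-SVP. Every other level here is a single point on those structures. Two things are open. How does the barrier of this step differ when the level is changed? And how high is it at each level?

Convention before any energy: the level is B3LYP-D3(BJ)/def2-SVP in the gas phase and the energies are given in electronic energy, unless something else is named; a barrier is counted from the separated molecules.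

Shifts come before the barriers. I take the basis set change, then the two other functionals. For the basis set, set against B3LYP-D3(BJ)/def2-SVP, B3LYP-D3(BJ)/def2-TZVP//B3LYP-D3(BJ)/def2-SVP raises the barrier, counted from the separated molecules, by 3.1 kcal/mol, both in electronic energy in the gas phase. With the starting basis set kept, set against B3LYP-D3(BJ)/def2-SVP, PBE0-D3(BJ)/def2-SVP//B3LYP-D3(BJ)/def2-SVP moves the barrier, counted from the separated molecules, by 0.2 kcal/mol, which counts as about the same, both in electronic energy in the gas phase. For the remaining level, set against B3LYP-D3(BJ)/def2-SVP, ωB97X-D/def2-SVP//B3LYP-D3(BJ)/def2-SVP raises the barrier, counted from the separated molecules, by 4.0 kcal/mol, both in electronic energy in the gas phase.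

Now the barriers themselves, in the same order of levels. The starting value is a barrier in electronic energy above the separated molecules at B3LYP-D3(BJ)/def2-SVP in the gas phase that comes to 10.4 kcal/mol. The calculation then gives a barrier in electronic energy above the separated molecules at B3LYP-D3(BJ)/def2-TZVP//B3LYP-D3(BJ)/def2-SVP in the gas phase that comes to 13.4 kcal/mol. Next in the row stands a barrier in electronic energy above the separated molecules at PBE0-D3(BJ)/def2-SVP//B3LYP-D3(BJ)/def2-SVP in the gas phase that comes to 10.6 kcal/mol. The row closes with a barrier in electronic energy above the separated molecules at ωB97X-D/def2-SVP//B3LYP-D3(BJ)/def2-SVP in the gas phase that comes to 14.4 kcal/mol.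

Reaction energies get their own paragraph, same order again. At the geometry's own level the step has a reaction energy of -52.0 kcal/mol in electronic energy between the separate, relaxed molecules of the two sides at B3LYP-D3(BJ)/def2-SVP in the gas phase. The second entry is a reaction energy of -45.7 kcal/mol in electronic energy between the separate, relaxed molecules of the two sides at B3LYP-D3(BJ)/def2-TZVP//B3LYP-D3(BJ)/def2-SVP in the gas phase. The third entry is a reaction energy of -60.2 kcal/mol in electronic energy between the separate, relaxed molecules of the two sides at PBE0-D3(BJ)/def2-SVP//B3LYP-D3(BJ)/def2-SVP in the gas phase. The fourth entry is a reaction energy of -59.2 kcal/mol in electronic energy between the separate, relaxed molecules of the two sides at ωB97X-D/def2-SVP//B3LYP-D3(BJ)/def2-SVP in the gas phase.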